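Start with what stands on the reacting atoms of the two molecules, `CC[N+:8](=[CH2:4])[O-:5]` and `CC[CH:6]=[C:7](C)C`. The nitrone has N8 in the middle, bearing an ethyl group, with the methylene end C4 on one side and O5 on the other. The alkene has an ethyl group and a hydrogen on C6, and two methyl groups on C7.

Which bonds can form? C4 must bond to one alkene carbon and O5 to the other, closing a ring of five atoms. One pairing makes C4-C7 and O5-C6, `CC[N+:8](=[CH2:4])[O-:5].CC[CH:6]=[C:7](C)C>>CC[N:8]1[CH2:4][C:7](C)(C)[C@@H:6](CC)[O:5]1`, and puts the ethyl-bearing carbon at oxygen, as in `CC[C@H:6]1[O:5][N:8](CC)[CH2:4][C:7]1(C)C`. The other pairing makes C4-C6 and O5-C7, `CC[N+:8](=[CH2:4])[O-:5].CC[CH:6]=[C:7](C)C>>CC[N:8]1[CH2:4][C@H:6](CC)[C:7](C)(C)[O:5]1`, and puts the ethyl-bearing carbon at carbon, as in `CC[C@H:6]1[CH2:4][N:8](CC)[O:5][C:7]1(C)C`. In both pairings C4-N8 drops to a single bond, and so does the bond between C6 and C7. Each pairing comes in an endo and an exo form, and the exo paths lead to `CC[C@@H]1ON(CC)CC1(C)C` and `CC[C@@H]1CN(CC)OC1(C)C`, drawn as the mirror images of the products above, though each path gives both enantiomers. That makes four rival paths from the same two molecules.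

What could be said of their barriers from the structures alone? The forecaster reasoned that C6 would hold the larger share of the alkene's electron density. It reasoned that the alkene would attack through that carbon and that C4-C6 would be the natural bond. The forecaster thought that the small oxygen could tolerate the two methyl groups on C7 better than a methylene end. The forecaster expected that a new bond from C4 to the quaternary centre at C7 would put both paths building C4-C7 well above the other two. The forecaster argued that the endo form would offer no attraction and would only cost energy. Exo should then lie below endo in each pairing.

Unless something else is named, barriers are counted from the separated molecules and given in electronic energy, in the gas phase, at ωB97M-V/def2-TZVP//B3LYP-D3(BJ)/def2-SVP. The blind forecast that the barriers would rise in the order the exo ethyl-bearing carbon at carbon path, the endo ethyl-bearing carbon at carbon path, the exo ethyl-bearing carbon at oxygen path and the endo ethyl-bearing carbon at oxygen path holds as far as the calculation tells them apart: in rising order of the barrier in electronic energy above the separated molecules at ωB97M-V/def2-TZVP//B3LYP-D3(BJ)/def2-SVP in the gas phase: the endo ethyl-bearing carbon at carbon path, 13.4 kcal/mol, and the exo ethyl-bearing carbon at oxygen path, 13.9 kcal/mol, and the exo ethyl-bearing carbon at carbon path, 14.3 kcal/mol, about the same; the endo ethyl-bearing carbon at oxygen path, 16.5 kcal/mol. At this level, though, the exo path building C4-C7 lies lower than the forecaster expected, close to the C4-C6 paths rather than well above them.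

How do the paths compare two at a time? The paths that build C4-C6 differ by their endo and exo form: the barrier in electronic energy above the separated molecules at ωB97M-V/def2-TZVP//B3LYP-D3(BJ)/def2-SVP in the gas phase of the endo ethyl-bearing carbon at carbon path and that of the exo ethyl-bearing carbon at carbon path lie 0.9 kcal/mol apart, which counts as about the same. The two endo paths differ by their pairing: the barrier in electronic energy above the separated molecules at ωB97M-V/def2-TZVP//B3LYP-D3(BJ)/def2-SVP in the gas phase of the endo ethyl-bearing carbon at carbon path lies 3.1 kcal/mol below that of the endo ethyl-bearing carbon at oxygen path. Across both pairing and form, the barrier in electronic energy above the separated molecules at ωB97M-V/def2-TZVP//B3LYP-D3(BJ)/def2-SVP in the gas phase of the endo ethyl-bearing carbon at carbon path and that of the exo ethyl-bearing carbon at oxygen path lie 0.5 kcal/mol apart, which counts as about the same. The endo ethyl-bearing carbon at carbon path and the exo ethyl-bearing carbon at oxygen path lie too close to name a winner. The series as a whole has a range of 3.1 kcal/mol between the lowest and the highest value of the barrier in electronic energy above the separated molecules at ωB97M-V/def2-TZVP//B3LYP-D3(BJ)/def2-SVP in the gas phase in the series.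

How far have the new bonds come at each saddle point? The bond orders are of Wiberg's kind, in the IAO basis, at B3LYP-D3(BJ)/def2-SVP.

In the pairing with the ethyl-bearing carbon at oxygen, the endo structure has lengths of 2.14 Å for C4-C7 and 2.17 Å for O5-C6 at the transition state of the endo ethyl-bearing carbon at oxygen path, with a synchronicity of 0.92 at the transition state of the endo ethyl-bearing carbon at oxygen path. On average the two forming bonds stand at 39% of their change in bond order at the transition state of the endo ethyl-bearing carbon at oxygen path. Its exo partner has lengths of 2.14 Å for C4-C7 and 2.17 Å for O5-C6 at the transition state of the exo ethyl-bearing carbon at oxygen path, with a synchronicity of 0.90 at the transition state of the exo ethyl-bearing carbon at oxygen path. On average the two forming bonds stand at 38% of their change in bond order at the transition state of the exo ethyl-bearing carbon at oxygen path.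

In the pairing with the ethyl-bearing carbon at carbon, the endo structure has lengths of 2.14 Å for C4-C6 and 2.18 Å for O5-C7 at the transition state of the endo ethyl-bearing carbon at carbon path, with a synchronicity of 0.88 at the transition state of the endo ethyl-bearing carbon at carbon path. On average the two forming bonds stand at 38% of their change in bond order at the transition state of the endo ethyl-bearing carbon at carbon path. Its exo partner has lengths of 2.17 Å for C4-C6 and 2.19 Å for O5-C7 at the transition state of the exo ethyl-bearing carbon at carbon path, with a synchronicity of 0.90 at the transition state of the exo ethyl-bearing carbon at carbon path. On average the two forming bonds stand at 36% of their change in bond order at the transition state of the exo ethyl-bearing carbon at carbon path.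

Where on the path do these saddle points stand? The transition state is early in all four paths.

Each path also carries a second barrier figure. The endo paths have a barrier on the endo ethyl-bearing carbon at oxygen path of 10.5 kcal/mol in electronic energy above the separated molecules at B3LYP-D3(BJ)/def2-SVP in the gas phase and a barrier on the endo ethyl-bearing carbon at carbon path of 7.7 kcal/mol in electronic energy above the separated molecules at B3LYP-D3(BJ)/def2-SVP in the gas phase. The exo paths have a barrier on the exo ethyl-bearing carbon at oxygen path of 8.5 kcal/mol in electronic energy above the separated molecules at B3LYP-D3(BJ)/def2-SVP in the gas phase and a barrier on the exo ethyl-bearing carbon at carbon path of 9.0 kcal/mol in electronic energy above the separated molecules at B3LYP-D3(BJ)/def2-SVP in the gas phase.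

And the four ring products? In rising order of the reaction energy in electronic energy between the separate, relaxed molecules of the two sides at ωB97M-V/def2-TZVP//B3LYP-D3(BJ)/def2-SVP in the gas phase: the endo ethyl-bearing carbon at oxygen path, -35.9 kcal/mol, and the exo ethyl-bearing carbon at oxygen path, -35.9 kcal/mol, and the endo ethyl-bearing carbon at carbon path, -35.3 kcal/mol, and the exo ethyl-bearing carbon at carbon path, -35.3 kcal/mol, about the same.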